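`N#CC[N:5]=[N+:6]=[N-:2].COC(=O)C[C:8]#[CH:4]>>COC(=O)C[c:8]1[n:2][n:6][n:5](CC#N)[cH:4]1`

`COC[N:5]=[N+:6]=[N-:2].COC(=O)C[C:8]#[CH:4]>>COC[n:5]1[n:6][n:2][c:8](CC(=O)OC)[cH:4]1`

Each of the two reactions drawn here, read from left to right, is a 1,3-dipolar cycloaddition of an azide to an alkyne.

The alkyne is common to both reactions: the cyanomethyl member and the methoxymethyl member each start from `[CH:4]#[C:8]CC(=O)OC`, a terminal alkyne in which C4 carries hydrogen and C8 carries a methylene group bearing a methyl ester. The azide partner also keeps one pattern, a chain of three nitrogens in the order N5, N6, N2, with a formal positive charge on N6, a formal negative charge on N2 and the substituent on N5. In both members N5-C4 forms and N2-C8 forms. No bond is drawn as breaking; the three nitrogens stay linked as they were, and so do the two alkyne carbons. The one group that is changed stands on N5: cyanomethyl in `N#CC[N:5]=[N+:6]=[N-:2]`, methoxymethyl in `COC[N:5]=[N+:6]=[N-:2]`. N5 is thus itself an atom that gains a bond. In each group a methylene carbon is attached to N5, and the cyano or methoxy group stands on that methylene. The products are the triazoles `COC(=O)C[c:8]1[cH:4][n:5](CC#N)[n:6][n:2]1` and `COC[n:5]1[cH:4][c:8](CC(=O)OC)[n:2][n:6]1`, each with a ring of five atoms, N5, N6, N2, C8 and C4, with hydrogen on C4, the ester-bearing methylene on C8 and the varied group on N5.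

Either member's barrier starts from the separated molecules; the energies at both levels rest on the geometries optimised at B3LYP-D3(BJ)/def2-SVP; two barriers that lie 1.0 kcal/mol or less apart count as too close to call; the numbers compared are electronic energies in the gas phase. The barriers at B3LYP/def2-SVP are 18.5 kcal/mol for the cyanomethyl member and 19.0 kcal/mol for the methoxymethyl member; with 0.5 kcal/mol between the two, the barriers are too close to call. At B3LYP-D3(BJ)/def2-SVP one finds a barrier of 13.4 kcal/mol for the cyanomethyl member and of 11.8 kcal/mol for the methoxymethyl member; the gap is 1.6 kcal/mol, and the lower barrier is the methoxymethyl member's. The barriers move by -5.1 kcal/mol for the cyanomethyl member and by -7.2 kcal/mol for the methoxymethyl member between B3LYP/def2-SVP and B3LYP-D3(BJ)/def2-SVP; the gap between the two, counted as the methoxymethyl member's barrier less the cyanomethyl member's, changes from +0.5 kcal/mol to -1.6 kcal/mol, by 2.1 kcal/mol. Among 420 counted pairs that 327 reactions of the class form, 6.4 kcal/mol is the median size of a barrier's move and 0.6 kcal/mol that of a gap's; eight of ten gaps move by 1.4 kcal/mol or less; among the 213 pairs with a called gap at B3LYP/def2-SVP the order is the same at B3LYP-D3(BJ)/def2-SVP for 163, the other way round for 7 and too close to call for 43; this pair is one of those counted. Turning to a further pair of the class, the gap at B3LYP/def2-SVP carries over to B3LYP-D3(BJ)/def2-SVP as it is, within 1.4 kcal/mol in eight cases of ten; a barrier by itself moves by 6.4 kcal/mol in the median, at least twice as far as a gap (0.6 kcal/mol); how true either level is lies outside these numbers. This pair's own move of the gap, 2.1 kcal/mol, lies beyond the 1.4 kcal/mol that covers eight cases of ten; the order of the two is too close to call at B3LYP/def2-SVP and called at B3LYP-D3(BJ)/def2-SVP, with the methoxymethyl member the lower.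

How often such an estimate holds was counted on some computed cases of the class; for further cases it may hold less often.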